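`Cl/[CH:7]=[CH:2]/[CH:9]=[CH2:1].c1cncc(C[CH:3]=[O:4])c1`

Let us start with what hangs on the atoms that react. In the four-carbon chain C7, C2, C9, C1 a chlorine sits on C7, and C1 is a bare methylene end. In the second molecule C3 is an aldehyde carbon doubly bonded to O4, and next to C3 stands a methylene group that links it to a pyridine ring. Here is the step on the board: `Cl/[CH:7]=[CH:2]/[CH:9]=[CH2:1].c1cncc(C[CH:3]=[O:4])c1>>Cl[C@@H:7]1[CH:2]=[CH:9][CH2:1][O:4][C@H:3]1Cc1cccnc1`.

C7 meets C3 and C1 meets O4, so two bonds form, C7-C3 and C1-O4. Inside the chain, C2-C9 rises to a double bond, C7-C2 drops to a single bond, and C9-C1 drops to a single bond. C3-O4 drops to a single bond as well. The drawn product is a six-membered ring that holds O4, with the chlorine still on C7 and the methylene link still on C3. The step drawn here, read from left to right, is a hetero-Diels-Alder reaction of a diene with a heterodienophile.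

At the saddle point the reacting atoms form a ring of six atoms, and its shape is exo. That saddle point and the minima on both sides were optimised at B3LYP-D3(BJ)/def2-SVP in gas phase, and the other levels on our board are single points on those geometries. What do we want to ask? How high is this saddle point above the two separate molecules? How far does that number differ from one level to the next? And what does the reaction energy come to at each level?

One convention for the board: unless the sentence names something else, read every energy as electronic energy at B3LYP-D3(BJ)/def2-SVP in the gas phase and every barrier as measured from the separated molecules. The calculation gives a barrier of 17.3 kcal/mol above the separated molecules, in electronic energy at B3LYP-D3(BJ)/def2-SVP in the gas phase. A single point on the same saddle point and minima brings a barrier of 24.1 kcal/mol above the separated molecules, in electronic energy at M06-2X/def2-TZVP//B3LYP-D3(BJ)/def2-SVP in the gas phase. Our remaining single point brings a barrier of 19.6 kcal/mol above the separated molecules, in electronic energy at PBE0-D3(BJ)/def2-TZVP//B3LYP-D3(BJ)/def2-SVP in the gas phase.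

Now the product side of the step. We write down a reaction energy of -29.9 kcal/mol between the separate, relaxed molecules of the two sides, in electronic energy at B3LYP-D3(BJ)/def2-SVP in the gas phase. Next to it goes a reaction energy of -30.2 kcal/mol between the separate, relaxed molecules of the two sides, in electronic energy at M06-2X/def2-TZVP//B3LYP-D3(BJ)/def2-SVP in the gas phase. The last entry in this column is a reaction energy of -31.9 kcal/mol between the separate, relaxed molecules of the two sides, in electronic energy at PBE0-D3(BJ)/def2-TZVP//B3LYP-D3(BJ)/def2-SVP in the gas phase.

Back to the saddle point for the shifts, taking the levels in the same order. Set against B3LYP-D3(BJ)/def2-SVP, M06-2X/def2-TZVP//B3LYP-D3(BJ)/def2-SVP raises the barrier, counted from the separated molecules, by 6.8 kcal/mol; both barriers are in electronic energy in the gas phase. Next on the board, set against B3LYP-D3(BJ)/def2-SVP, PBE0-D3(BJ)/def2-TZVP//B3LYP-D3(BJ)/def2-SVP raises the barrier, counted from the separated molecules, by 2.3 kcal/mol; both barriers are in electronic energy in the gas phase.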